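`N[NH:3][CH2:2][CH:8](O)[OH:9]`

On C2, a methylene carbon, sits the hydrazino group, attached through N3. Its neighbour C8 carries two hydroxyl groups, one of them through O9. The reaction as drawn is `N[NH:3][CH2:2][CH:8](O)[OH:9]>>N[NH:3][CH:8](O)[CH2:2][OH:9]`. C8-N3 forms, C2-O9 forms, C8-O9 breaks and C2-N3 breaks. The two heteroatoms thus trade carbons. At the transition state the reacting atoms make a ring of four atoms.

From these structures the forecaster pictured both groups bridging the two carbons at once. It reasoned that this arrangement would force poor orbital overlap. It also reasoned that the lone pairs on the two heteroatoms would repel one another. The barrier was expected to carry both penalties.

The forecaster reasoned that the second hydroxyl group on C8 would assist the loosening of C8-O9 by donating into the emptying carbon orbital. It expected the hydrazino nitrogen to begin bridging toward C8 as that bond loosened. The closing of C2-O9 was expected to come later because C2 would have no stabilizing neighbour beyond the departing nitrogen and the hydroxyl would be the weaker nucleophile. So C8-O9 should change before C2-O9.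

The forecaster judged reactant and product comparable in stability, and it concluded that the transition state should sit near the middle of the path. The forecaster inferred two phases because the breaking at C8 would run ahead of the closing at C2. It expected the nitrogen to bridge and the carbon-oxygen bond at C8 to rupture in a first phase, and it expected the oxygen to complete its bond to C2 in a second.

For what comes next, barriers are counted from the minimum at the reactant end of the path; unless something else is named they are given in electronic energy, in the gas phase, at B3LYP-D3(BJ)/def2-SVP. The charges are IAO charges and the bond orders are of Wiberg's kind, in the IAO basis.

Take C8-O9 and C2-N3, the bonds of the reactant: at 1% of the stretch of the path in which the bonds change the electronic energy at B3LYP-D3(BJ)/def2-SVP in the gas phase is 26.4 kcal/mol above the minimum at the reactant end of the path, with C8-N3 at 2.28 Å (bond order 0.04), C2-O9 at 2.34 Å (0.02), C8-O9 at 1.65 Å (0.82), C2-N3 at 1.45 Å (0.99).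

Do the bonds change together or one after the other? The blind forecast that the path would run in two stages does not hold: along the path the bonds change in one stage. On the sequence at O9, the forecast that C8-O9 would change before C2-O9 along the path holds: along the path C8-O9 changes before C2-O9. C8-O9 is half changed at 33% of the stretch of the path in which the bonds change, and C2-O9 is half changed at 62% of that stretch.

Where does the transition state lie? The transition state comes at 51% of that stretch. The blind forecast that the transition state would be central holds: the four forming and breaking bonds have made 50% of their change in bond order at the transition state, on average: by that measure (under 40% early, over 60% late) it is central; where it lies on the way, in per cent of the stretch, is another measure.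

Now take N3 and O9 with their bonds to C2 and C8: at 50% of the stretch of the path in which the bonds change the electronic energy at B3LYP-D3(BJ)/def2-SVP in the gas phase is 97.3 kcal/mol above the minimum at the reactant end of the path, with C8-N3 at 1.87 Å (bond order 0.46), C2-O9 at 2.06 Å (0.28), C8-O9 at 2.15 Å (0.24), C2-N3 at 1.78 Å (0.57). At 50% of that stretch the path is not yet at its end: the energy there lies 95.2 kcal/mol above the minimum at the product end of the path. The calculation gives a reaction energy of 2.1 kcal/mol in electronic energy between the minima at the two ends of the path at B3LYP-D3(BJ)/def2-SVP in the gas phase.

How high is the barrier? The calculation arrives at a barrier in electronic energy above the minimum at the reactant end of the path at ωB97M-V/def2-TZVP//B3LYP-D3(BJ)/def2-SVP in the gas phase that comes to 97.3 kcal/mol. The path itself carries a barrier in electronic energy above the minimum at the reactant end of the path at B3LYP-D3(BJ)/def2-SVP in the gas phase that comes to 97.4 kcal/mol. The blind forecast of 60.0 kcal/mol for the barrier in electronic energy above the minimum at the reactant end of the path at B3LYP-D3(BJ)/def2-SVP in the gas phase came out 37.4 kcal/mol too low.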